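What does "the barrier" mean for one reaction step, when one saddle point can be quoted as several different numbers? In `F[C:2]F.Br[C:3]1=[CH:5]CCC1>>F[C:2]1(F)[C@@:3]2(Br)CCC[C@@H:5]12`, C2 on the left bears two fluorine atoms and nothing else, C3 bears a bromine atom, and C5, its neighbour in the double bond, bears a hydrogen. The molecule with the bromine atom is a five-membered carbon ring. C2-C3 and C2-C5 form, and C3-C5 drops to a single bond. The product keeps the five-membered ring and carries a three-membered ring fused to it, with the bromine atom and the two fluorine atoms still in place. The step drawn here, read from left to right, is an addition of a singlet carbene to an alkene (cyclopropanation).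

How high does the saddle point stand? In which kind of energy, and above which starting point? What follows is electronic energy at ωB97M-V/def2-TZVP on geometries from B3LYP-D3(BJ)/def2-SVP in the gas phase, with each barrier counted from the separated molecules, wherever nothing else is named. On those terms the step has a barrier of 7.2 kcal/mol in electronic energy above the separated molecules at ωB97M-V/def2-TZVP//B3LYP-D3(BJ)/def2-SVP in the gas phase.

Zero-point energy is the next kind to bring in, and with it the step has a barrier of 8.5 kcal/mol in electronic energy with zero-point energy above the separated molecules at ωB97M-V/def2-TZVP//B3LYP-D3(BJ)/def2-SVP in the gas phase. Enthalpy comes next, and the step then has a barrier of 7.9 kcal/mol in enthalpy above the separated molecules at ωB97M-V/def2-TZVP//B3LYP-D3(BJ)/def2-SVP in the gas phase. The barrier, counted from the separated molecules, moves by 0.7 kcal/mol when enthalpy takes the place of electronic energy at B3LYP-D3(BJ)/def2-SVP in the gas phase: the two values count as about the same. Free energy in its harmonic form gives the step a barrier of 20.2 kcal/mol in free energy (harmonic, 1 atm) above the separated molecules at ωB97M-V/def2-TZVP//B3LYP-D3(BJ)/def2-SVP in the gas phase. The barrier, counted from the separated molecules, rises by 13.0 kcal/mol when free energy (harmonic, 1 atm) takes the place of electronic energy at B3LYP-D3(BJ)/def2-SVP in the gas phase. The treatment of low modes after Grimme gives each vibration an entropy between that of a harmonic oscillator and that of a free rotor, the closer to the rotor the softer the vibration, while zero-point energy and enthalpy stay harmonic. With low modes treated in this way the step has a barrier of 20.6 kcal/mol in free energy (low modes after Grimme, 1 atm) above the separated molecules at ωB97M-V/def2-TZVP//B3LYP-D3(BJ)/def2-SVP in the gas phase. The standard state is the remaining choice. On the molar standard state the step has a barrier of 18.3 kcal/mol in free energy (harmonic, 1 M) above the separated molecules at ωB97M-V/def2-TZVP//B3LYP-D3(BJ)/def2-SVP in the gas phase. With the low-mode treatment on that state it has a barrier of 18.7 kcal/mol in free energy (low modes after Grimme, 1 M) above the separated molecules at ωB97M-V/def2-TZVP//B3LYP-D3(BJ)/def2-SVP in the gas phase.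

From where is the barrier counted? Each number so far starts from the separated molecules. The two partners also form a complex, a minimum that serves as a zero of its own. Counted from that complex, the step has a barrier of 10.6 kcal/mol in electronic energy above the complex of the two partners at ωB97M-V/def2-TZVP//B3LYP-D3(BJ)/def2-SVP in the gas phase. The free-energy count from there comes to a barrier of 12.6 kcal/mol in free energy (low modes after Grimme, 1 M) above the complex of the two partners at ωB97M-V/def2-TZVP//B3LYP-D3(BJ)/def2-SVP in the gas phase. Counted from the complex of the two partners the barrier in electronic energy at B3LYP-D3(BJ)/def2-SVP in the gas phase is 5.6 kcal/mol higher than counted from the separated molecules. One caution: in a basis of this size each partner borrows the other's basis functions once the two are close, which lowers the complex and the transition state by a few kcal/mol against the separated molecules (basis-set superposition).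

Where does the step lead? The step shows a reaction energy that comes to -44.7 kcal/mol in electronic energy between the minima at the two ends of the path at ωB97M-V/def2-TZVP//B3LYP-D3(BJ)/def2-SVP in the gas phase. The path shows a reaction energy that comes to -48.0 kcal/mol in electronic energy between the minima at the two ends of the path at B3LYP-D3(BJ)/def2-SVP in the gas phase.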